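Notes to self, groups first, straight off the drawing `Fc1ccc([C:3](=[O:2])[CH2:5][B:1]2OCCCO2)cc1>>Fc1ccc([C:3]([O:2][B:1]2OCCCO2)=[CH2:5])cc1`: C3 is a carbonyl carbon with O2 double-bonded to it, a para-fluorophenyl ring on one side and the methylene C5 on the other, and C5 carries B1, whose other two bonds go to ring oxygens. The step drawn here, read from left to right, is a 1,3-shift of boron from carbon to oxygen in an alpha-boryl ketone. On the left stands `[O:2]=[C:3]([CH2:5][B:1]1OCCCO1)c1ccc(F)cc1`, a ketone with the boryl group on its alpha carbon. The boryl group is a six-membered ring of boron, two oxygens and three methylene carbons, with the boron between the two oxygens. O2 on this side has C3 as its one partner, and C5 has two hydrogens, C3 and B1 as its four. On the right stands `[CH2:5]=[C:3]([O:2][B:1]1OCCCO1)c1ccc(F)cc1`, an alkene with a terminal methylene end. Here C5 has just C3 and its two hydrogens around it, and C3 bears the aryl ring, O2 and C5. O2 bridges C3 and B1, and B1 has three oxygens around it. B1-O2 is the new bond, and B1-C5 is lost. C5-C3 rises to a double bond, and C3-O2 drops to a single bond.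

Electronic energies in the gas phase are used throughout; by reaction energy is meant the difference between the reactant and the product, each at its lowest located minimum; the geometries come from B3LYP-D3(BJ)/def2-SVP and stay the same at both levels. At M06-2X/def2-TZVP this step's reaction energy is -12.2 kcal/mol; at ωB97M-V/def2-TZVP it is -8.6 kcal/mol; the shift is +3.6 kcal/mol. Among the 88 steps counted for this class, the shift has a median of +3.2 kcal/mol, eight of ten from +2.5 kcal/mol to +3.7 kcal/mol; this step is among those counted and lies inside that span. For a further step in this class, the class's rule gives that step's reaction energy at ωB97M-V/def2-TZVP as the one at M06-2X/def2-TZVP plus 3.2 kcal/mol; 0.7 kcal/mol is the margin (how far that span reaches from its median); that margin is on the change of level alone. This step by the rule: -12.2 kcal/mol plus 3.2 kcal/mol comes to -9.0 kcal/mol; the value computed at ωB97M-V/def2-TZVP is -8.6 kcal/mol, a gap of 0.4 kcal/mol, inside the margin; taken over unchanged, the value at M06-2X/def2-TZVP would lie 3.6 kcal/mol from the one at ωB97M-V/def2-TZVP.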